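`C[CH:3]1[O:5][C:4](=O)[CH:7]1N`

At the saddle point the reacting atoms form a ring of four atoms, C3, O5, C4 and C7, in the reaction `C[CH:3]1[O:5][C:4](=O)[CH:7]1N>>C/[CH:3]=[CH:7]\N.O=[C:4]=[O:5]`. The bonds that change in this step: a carbon-carbon bond breaks, a carbon-oxygen bond breaks, a carbon-carbon single bond becomes a double bond and a carbon-oxygen single bond becomes a double bond; the members of its class, steps that start from one molecule, drawn from two public data sets and recomputed here, share this pattern. In the steps of one class the same bonds change and the same ones share an atom; the members have at most 9 non-hydrogen atoms. The reactant `C[CH:3]1[O:5][C:4](=O)[CH:7]1N` is a lactone with a four-membered ring: the ring oxygen O5 links C3 to the carbonyl carbon C4, and C7 links C4 back to C3. Beyond the ring, C3 bears a methyl group and a hydrogen, C7 bears an amino group and a hydrogen, and C4 bears its carbonyl oxygen. The reactant and both products are neutral as drawn, and no atom carries a formal charge. Two opposite bonds of the ring break, C7-C4 and C3-O5, and one molecule becomes two. C3-C7 rises to a double bond, and C4-O5 rises to a double bond. In the product `C/[CH:3]=[CH:7]\N`, an enamine, the methyl group on C3 and the amino group on C7 stand cis across the new double bond as drawn; in `O=[C:4]=[O:5]`, carbon dioxide, C4 bears two double bonds to oxygen, one of them to O5. One level throughout, B3LYP-D3(BJ)/def2-SVP, geometries and harmonic frequencies included; 298.15 K, an ideal gas at 1 atm; in this class one molecule passes through the saddle point; each barrier is taken from the minimum at the reactant end of the path. To the electronic barrier are added the changes in zero-point energy and thermal enthalpy and the entropy term, which is minus the temperature times the change in entropy. In electronic energy the barrier is 37.6 kcal/mol, in free energy 34.2 kcal/mol: this step's correction comes to -3.4 kcal/mol. -1.1 kcal/mol is the entropy term by itself: translation and nearly all rotation of the single molecule carry through to the saddle point unchanged. In the 90 steps counted for this class the median correction is -3.5 kcal/mol, four in five from -4.6 kcal/mol to -2.7 kcal/mol; this step's correction lies inside that range. With only the electronic barrier of a further step in hand: take off 3.5 kcal/mol, keep 1.1 kcal/mol as margin; at least four of five counted steps lay inside. Here: 37.6 kcal/mol less 3.5 kcal/mol leaves 34.1 kcal/mol, against 34.2 kcal/mol computed: 0.1 kcal/mol apart, inside the margin.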